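`CO[C:5](=[O:7])[N-:4][N+:1]#[C:8]C(F)(F)F`

Which bonds have to be made and broken, with C8-O7 as the place to look? Read the labels here: `CO[C:5](=[O:7])[N-:4][N+:1]#[C:8]C(F)(F)F>>CO[c:5]1[o:7][c:8](C(F)(F)F)[n:1][n:4]1`. The step drawn here, read from left to right, is a ring closure of an N-acyl nitrile imine to a 1,3,4-oxadiazole. The ring closes through the carbonyl oxygen of the alkoxycarbonyl group on nitrogen, not through that group's alkoxy oxygen.

What do you have to make? One new bond, C8-O7, and no bond breaks. Look at the reactant: it is an open chain, with the positive formal charge on N1 and the negative formal charge on N4. C8 bears the trifluoromethyl group and is joined to N1 by a triple bond. N4 bears the methoxycarbonyl group through C5, and that carbon holds O7 as its carbonyl oxygen along with the methoxy group. What becomes of the bonds next to the new link? C5-O7 drops to a single bond, and N4-C5 rises to a double bond. C8-N1, a triple bond in the reactant, is a ring bond in the product. And what is the product? A neutral five-membered ring of O7, C5, N4, N1 and C8, with neither formal charge left.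

All barriers rest on electronic energies from B3LYP-D3(BJ)/def2-SVP; no structure was relaxed in a solvent model: each such model acts on the gas-phase geometries as they are; the zero of every barrier is the reactant at its lowest located minimum. This step's barrier is 13.5 kcal/mol in the gas phase and 13.9 kcal/mol in a conductor-like polarizable continuum model of acetonitrile, a shift of +0.4 kcal/mol with the change of medium. Taking the 134 counted steps of the class together, eight of ten shifts lie from +0.6 kcal/mol to +1.9 kcal/mol, around a median of +1.5 kcal/mol; this step belongs to those counted and lies below that span. Turning to a further step of this class, the estimate of the barrier in the conductor-like model of acetonitrile is the value in the gas phase plus 1.5 kcal/mol, the margin being 0.9 kcal/mol (so far does the span reach from its median); the margin is as wide as the shift scatters in the class and says nothing of a model's accuracy; more than half of the median shift is margin here (0.9 kcal/mol of 1.5 kcal/mol): the direction carries to a further step, the size much less so. With this step's own numbers the rule reads 13.5 kcal/mol plus 1.5 kcal/mol, or 15.0 kcal/mol; in the conductor-like model of acetonitrile the calculation finds 13.9 kcal/mol, so that 1.1 kcal/mol lies between the two, outside the margin; with nothing added the gap would be 0.4 kcal/mol: on this step the rule does worse than leaving the barrier as it is.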